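What does moving from a 2-fluorophenyl to a 3-chlorophenyl group do to the barrier when methyl diazoacetate adds across a terminal alkyne? The 2-fluorophenyl member runs as `COC(=O)[CH:7]=[N+:6]=[N-:2].Fc1ccccc1C[C:4]#[CH:1]>>COC(=O)[C@@H:7]1[N:6]=[N:2][C:4](Cc2ccccc2F)=[CH:1]1`, and the 3-chlorophenyl member runs as `COC(=O)[CH:7]=[N+:6]=[N-:2].Clc1cccc(C[C:4]#[CH:1])c1>>COC(=O)[C@H:7]1[N:6]=[N:2][C:4](Cc2cccc(Cl)c2)=[CH:1]1`. In both, the diazo carbon C7 carries the ester group and is joined through N6 to the terminal nitrogen N2. The alkyne brings its terminal carbon C1 and the carbon C4, which carries a methylene group. Two bonds form, C7-C1 and N2-C4, while C7-N6 drops to a single bond and C1-C4 drops from a triple to a double bond. The ring of the product has five atoms.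

The change lies on the benzene ring attached to the methylene group, on no atom that gains or loses a bond and on no neighbour of one. Fluorine stands on the ring carbon next to the one bearing the methylene group; chlorine stands one ring position beyond that. Does a change at this distance from the reacting atoms reach the barrier? Does it touch one new bond and spare the other?

For the energies, the level is ωB97M-V/def2-TZVP//B3LYP-D3(BJ)/def2-SVP in the gas phase, the energies are given in electronic energy and a barrier is counted from the complex of the two partners, unless something else is named. In the calculation, going from the 3-chlorophenyl member to the 2-fluorophenyl member raises the barrier in electronic energy above the complex of the two partners at ωB97M-V/def2-TZVP//B3LYP-D3(BJ)/def2-SVP in the gas phase by 2.4 kcal/mol, from 23.4 kcal/mol to 25.8 kcal/mol.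

In each member the reacting atoms form a ring of five atoms at the transition state, s-trans at the carbonyl group on C7. C4 carries the methylene group, and N2-C4 is the bond to inspect, then C7-C1 at the other end of the alkyne. How long is each bond at the transition state, how far has each come, and how evenly do they change? For that progress, bond orders are Wiberg bond orders in the IAO basis, at B3LYP-D3(BJ)/def2-SVP. The two members are about the same in the C7-C1 distance, the N2-C4 distance, the mean share of their change in bond order that the two forming bonds have made and the synchronicity, all at the transition state. Where does the saddle point stand on the path? The transition state is early in both members.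

Where the step ends, the reaction energy in electronic energy between the minima at the two ends of the path at ωB97M-V/def2-TZVP//B3LYP-D3(BJ)/def2-SVP in the gas phase for the 3-chlorophenyl member, -43.8 kcal/mol, and that for the 2-fluorophenyl member, -43.2 kcal/mol, are about the same. The method used for the geometries shows a 23.3 kcal/mol barrier in electronic energy above the complex of the two partners at B3LYP-D3(BJ)/def2-SVP in the gas phase for the 2-fluorophenyl member and a 21.2 kcal/mol barrier in electronic energy above the complex of the two partners at B3LYP-D3(BJ)/def2-SVP in the gas phase for the 3-chlorophenyl member.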